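Question: for the fragmentation `[H]/[N:9]=[NH+:8]/[N-:6][CH2:3][C:4](N)=O>>[H]/[N:9]=[N:8]/[N:6]=[CH2:3].N[CH:4]=O`, what does a reading of the structures alone lead to for the barrier and the transition state, and what does the calculation return?

The forecaster could see the drawn structures, the list of bonds that change, the level and the medium; it could see no energy, no length and no bond order. The reactant `[H]/[N:9]=[NH+:8]/[N-:6][CH2:3][C:4](N)=O` carries a formal positive charge on N8, which bears H8, and a formal negative charge on N6 next to it. N6 is bonded to the methylene carbon C3, and C3 to the amide carbon C4. The products are `[H]/[N:9]=[N:8]/[N:6]=[CH2:3]` and `N[CH:4]=O`. As drawn, C4-H8 forms, H8-N8 breaks and C4-C3 breaks, while C3-N6 rises to a double bond.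

The forecaster pictured H8, N8, N6, C3 and C4 acting in one cyclic arrangement. It reasoned that the electron pair of the carbon-carbon bond would stay on C4, so that C4 would become able to take up the hydrogen from N8. The forecaster thought that the small ring would require the hydrogen transfer to be under way while the carbon-carbon bond was still stretching. It expected the loss of the separated formal charges to pull the saddle point toward the reactant side. Weighing the two against each other, it guessed a central transition state. From there the hydrogen was expected to lie about midway between N8 and C4, which would mean a stretched N-H bond and a stretched carbon-carbon bond. For the barrier the forecaster reasoned that such hydrogen shifts through a small ring should be costly even with a favourable reaction energy.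

Now the geometry. At the start, the optimised structure has an H8-N8 distance of 1.05 Å at the reactant end of the path, and the saddle point shows an H8-N8 distance of 1.37 Å at the transition state. On this bond, the forecast of 1.35 Å for H8-N8 came out 0.02 Å too short, which counts as a hit. The carbon-carbon bond begins with a C4-C3 distance of 1.54 Å at the reactant end of the path and reaches a C4-C3 distance of 2.04 Å at the transition state. The forecast of 2.05 Å for C4-C3 came out 0.01 Å too long, which counts as a hit. The new bond to hydrogen stands at a C4-H8 distance of 1.37 Å.

How far have the bonds come? A word on definitions: bond orders are Wiberg bond orders in the IAO basis and charges are IAO charges, at B3LYP-D3(BJ)/def2-SVP. By that count, C4-H8 has covered 50% of the way to its product bond order at the transition state, and H8-N8 has covered 52% of the way to its product bond order. For the third bond, C4-C3 has covered 54% of the way to its product bond order. The calculation also finds that C4-H8, H8-N8 and C4-C3 are about equally far along at the transition state, with a synchronicity of 0.98 at the transition state. As to where the saddle point lies, the blind forecast that the transition state would be central holds: this is a central transition state.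

What remains is the height. The convention for the energies: barriers are counted from the minimum at the reactant end of the path; unless something else is named they are given in electronic energy, in the gas phase, at ωB97M-V/def2-TZVP//B3LYP-D3(BJ)/def2-SVP. Between the ends, the computed path has a reaction energy of 5.2 kcal/mol in electronic energy between the minima at the two ends of the path at ωB97M-V/def2-TZVP//B3LYP-D3(BJ)/def2-SVP in the gas phase. At this level the step is uphill between these minima, so the forecaster's expectation of a favourable reaction energy does not hold. With the functional of the geometry optimisation itself, the result is a barrier of 50.3 kcal/mol in electronic energy above the minimum at the reactant end of the path at B3LYP-D3(BJ)/def2-SVP in the gas phase. A second functional returns a barrier of 56.9 kcal/mol in electronic energy above the minimum at the reactant end of the path at M06-2X/def2-TZVP//B3LYP-D3(BJ)/def2-SVP in the gas phase. The reference value is a barrier of 57.0 kcal/mol in electronic energy above the minimum at the reactant end of the path at ωB97M-V/def2-TZVP//B3LYP-D3(BJ)/def2-SVP in the gas phase. Against that number, the blind forecast of 28.0 kcal/mol for the barrier in electronic energy above the minimum at the reactant end of the path at ωB97M-V/def2-TZVP//B3LYP-D3(BJ)/def2-SVP in the gas phase came out 29.0 kcal/mol too low.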